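Which bonds have to be made in `COC(=O)[C:3]#[N+:6][N-:7]C.CCC[C:1]#[C:8]C>>CCC[c:1]1[c:3](C(=O)OC)[n:6][n:7](C)[c:8]1C`, and what does the barrier of this step come to?

Two bonds have to be made: C3-C1 and N7-C8. As drawn, from left to right, this step is a 1,3-dipolar cycloaddition of a nitrile imine to an alkyne.

Take the nitrile imine first. In `C[N-:7][N+:6]#[C:3]C(=O)OC`, C3 carries the ester group and is triple-bonded to N6, which bears the formal positive charge. N6 is singly bonded to N7, which bears the formal negative charge and carries a methyl group. The alkyne `C[C:8]#[C:1]CCC` has a triple bond between C1 and C8, and its two ends differ: C1 carries a propyl chain and C8 a methyl group. As drawn, C3 joins the propyl end of the alkyne and N7 joins the methyl end. N6 takes part in neither new bond. The product `CCC[c:1]1[c:3](C(=O)OC)[n:6][n:7](C)[c:8]1C` is a pyrazole, a five-membered ring of C1, C3, N6, N7 and C8. C3-N6 and C1-C8 are now drawn as ring bonds in place of triple bonds, and both formal charges are gone.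

Barriers from the separated molecules, in electronic energy, in the gas phase, on geometries optimised at B3LYP-D3(BJ)/def2-SVP. The barrier of this step: 12.4 kcal/mol at M06-2X/def2-TZVP; 9.9 kcal/mol at ωB97M-V/def2-TZVP; the move, -2.5 kcal/mol. For that change the class's median is -1.5 kcal/mol over 112 steps computed alike; eight of ten lie between -2.1 kcal/mol and -1.1 kcal/mol; this step lies under the lower end of that span. For a next step of this class computed alike: add the class's median to the barrier at M06-2X/def2-TZVP and allow for 0.6 kcal/mol: in eight of ten or more of these steps the sum lay that near the barrier at ωB97M-V/def2-TZVP. If nothing is added, this step's barrier at M06-2X/def2-TZVP is 2.5 kcal/mol off the one at ωB97M-V/def2-TZVP; once the median is added the distance is 1.0 kcal/mol (the sum: 10.9 kcal/mol): outside the allowance. None of the 112 steps counted is this step.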